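How high is the barrier in this step? Turn to the drawing, an iron complex beside a ketone: `CC1(C)Cc2noc(Cc3ccc(C(N)=O)cc3)c2[C:7](=[O:5])C1.[FeH2:3]<-1<-2(<-[P](C)(CC[NH:1]2CC[P:8]1(C)C)C)<-[C-]#[O+]>>CC1(C)Cc2noc(Cc3ccc(C(N)=O)cc3)c2[C@H:7]([O-:5])C1.[FeH+:3]<-1<-2(<-[NH:1](CC[P:8]1(C)C)CC[P]2(C)C)<-[C-]#[O+]`. What happens here is the shift of a hydride from a pincer complex of iron to a carbonyl group, as far as the ion pair. The two molecules form a single complex at the start. The source of the energies and structures is OrbMol v2, a neural network potential. The ligands on Fe3 at the start include carbon monoxide and an amine pincer with two dimethylphosphino arms. Two hydrides, H3a and H3b, complete the set on Fe3, and H1 sits on N1, the amine nitrogen. Ethylene bridges tie N1 to both phosphorus atoms, one of them P8. C7 is the ketone carbon, bonded to O5, in a ring of carbons that carries two methyl groups and is fused to an isoxazole ring, and that isoxazole bears a benzyl group with a primary amide. As the drawing has it, C7-H3a forms, and Fe3-H3a breaks.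

The forecaster had the structures, the type of step, the method and a remark on the start, and no number. The forecaster began at the metal: H3a sat opposite the other hydride, H3b, and each hydride pushed hard on the bond across from it, leaving Fe3-H3a long, weak and very hydridic, ready to be delivered. It judged that carbon monoxide drew some electron density away without cancelling this, and that the two donating phosphino arms kept iron electron-rich. C7 looked moderately electrophilic, its ketone conjugated with the electron-poor isoxazole, while the ring and its methyl groups seemed remote enough to cost little and the distant amide hardly seemed to matter. H1 on N1 was pictured holding O5 without moving across, which made the path outer-sphere and steadied the growing negative charge. The forecaster reasoned that charge separation in the gas phase was costly and argued for a fairly late saddle point. Yet the forecaster reckoned that attraction between O5 and the cationic iron fragment through H1 repaid much of that cost, and that the remaining hydride steadied iron once H3a had left. The transfer was pictured as near-central and slightly late.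

Now the calculation, energies first. OrbMol v2 aims to copy ωB97M-V/def2-TZVPD; a small network trained at that level on similar steps corrected the electronic energies. All three points were computed with paired spins, as a singlet. Numbers mean gas-phase electronic energy, measured from the starting form. The step passes over an 11.8 kcal/mol barrier. The start is one located arrangement of the partners, in one conformer, which need not be the lowest. On the barrier the forecaster offered 9.0 kcal/mol, which is 2.8 kcal/mol too low. The step ends 9.2 kcal/mol above its start. On the end minus the start the forecaster said 3.0 kcal/mol, which is 6.2 kcal/mol too low. Electronic energies include no zero-point energy, while a hydrogen moves in this step. One barrier of the step, forward or back, lies near the error of the method.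

The geometry comes next. At the top of the barrier C7-H3a stands at 1.57 Å. The guess for C7-H3a at the transition state, 1.62 Å, lay 0.05 Å too long. Fe3-H3a is 1.63 Å at the top of the barrier. On Fe3-H3a in the transition structure the forecaster said 1.66 Å, which is 0.03 Å too long. O5···H1 is 1.96 Å at the top of the barrier, and N1-H1 is 1.03 Å at the top of the barrier. O5-C7 is 1.26 Å at the top of the barrier. Fe3-N1 is 2.06 Å at the top of the barrier, and Fe3-P8 measures 2.20 Å at the top of the barrier.

Last comes the final form. The step ends at an ion pair, in which O5 is held by H1 on N1. At the end H3a still bridges to Fe3, although the drawing gives no bond. No bond lengths are given for the start and the end, as too few were checked. The other steps of the cycle were left out.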